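`CO[C:1](C)=[C:3]=O.C1CC([CH:4]=[O:7])C1`

I start with the groups. C1 carries a methoxy group and a methyl group. C1 is double-bonded to C3, and C3 is double-bonded to an oxygen. So C3 sits in the middle of a cumulated chain. On the other partner, C4 is the carbon of an aldehyde. It bears one hydrogen and a cyclobutyl group, and it is double-bonded to O7.

Now the whole change in one line: `CO[C:1](C)=[C:3]=O.C1CC([CH:4]=[O:7])C1>>CO[C@@:1]1(C)[C:3](=O)[O:7][C@H:4]1C1CCC1`.

The step drawn here, read from left to right, is a [2+2] cycloaddition of a ketene with a carbonyl compound to a beta-lactone.

I read the right side against the left. C1 and C4 are now joined. C3 and O7 are now joined. So a ring closes through C1, C3, O7 and C4. Two bonds form: C1-C4 and C3-O7. C1-C3 drops to a single bond. C4-O7 drops to a single bond. C3 keeps its double bond to the outer oxygen.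

Before any number, I write down the forecast made from these structures alone. The forecaster reasoned that C3 would be strongly electrophilic. It reasoned that the lone pairs on O7 would make that atom the natural nucleophile. O7 should therefore reach toward C3 first. The forecaster expected C1 to swing toward C4 only then, to close the ring. That would put C3-O7 ahead of C1-C4 along the path. It pictured the bonds forming in sequence, and it assumed a distinct second phase for the ring closure. The path should therefore run in two stages. The transition state should come at a middling extent of C3-O7 bonding, with C1-C4 still long. The forecaster judged it central. The forecaster thought the ring formation demanding with no catalyst present. It expected the methoxy group on C1 to make C3 less electrophilic, and it expected that to raise the cost of the oxygen attack. The barrier should carry that cost.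

That is the whole forecast. Three questions remain for me. How high is the top? Where does it lie among the bond changes? Do the new bonds change one after the other?

I need a convention now. Energies are given in electronic energy at B3LYP-D3(BJ)/def2-SVP in the gas phase, unless something else is named, and a barrier is counted from the complex of the two partners. One more convention. By bond order is meant the Wiberg bond order in the IAO basis, by charge the IAO charge.

I follow the path from the reactant end. Where do C1-C4 and C3-O7 stand near the start of the stretch? 1% into the stretch of the path in which the bonds change, the electronic energy at B3LYP-D3(BJ)/def2-SVP in the gas phase stands at 10.8 kcal/mol above the complex of the two partners; C1-C4 is 2.69 Å long (bond order 0.05), C3-O7 is 2.34 Å long (0.07).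

I note those values and move on. Where does the top of the climb lie? The transition state comes at 20% of the stretch of the path in which the bonds change.

The height comes next. The calculation finds a barrier in electronic energy above the complex of the two partners at B3LYP-D3(BJ)/def2-SVP in the gas phase that comes to 16.5 kcal/mol. Beside it stands a barrier in electronic energy above the complex of the two partners at ωB97M-V/def2-TZVP//B3LYP-D3(BJ)/def2-SVP in the gas phase that comes to 19.7 kcal/mol.

On the height, the blind forecast of 30.0 kcal/mol for the barrier in electronic energy above the complex of the two partners at B3LYP-D3(BJ)/def2-SVP in the gas phase came out 13.5 kcal/mol too high. As for the place of the saddle point, the blind forecast that the transition state would be central does not hold: judged by how far the bond changes have come, the transition state is early.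

Now I set the two new bonds side by side. C3-O7 reaches half of its change at 28% of the stretch of the path in which the bonds change. C1-C4 reaches half of its change at 40% of that stretch.

Concerning the sequence, the blind forecast that C3-O7 would change before C1-C4 along the path has the numbers leaning its way: they put C3-O7 ahead, though not by enough on every measure for a firm call.

The forecast that the path would run in two stages does not hold: the path has a single stage.

I turn to a point past the top. What do the two new bonds look like there? 75% into the stretch of the path in which the bonds change, the electronic energy at B3LYP-D3(BJ)/def2-SVP in the gas phase stands at 13.7 kcal/mol below the complex of the two partners; C1-C4 is 1.72 Å long (bond order 0.81), C3-O7 is 1.39 Å long (0.97).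

The point at 75% of that stretch is not the path's end: its energy stands 21.4 kcal/mol above the minimum at the product end of the path.

The step as a whole comes with a reaction energy in electronic energy between the minima at the two ends of the path at B3LYP-D3(BJ)/def2-SVP in the gas phase that comes to -35.1 kcal/mol.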